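`C=[C:7]1O[CH:5]=[CH:4][N:9]=[C:2]1C`

A: Two bonds carry this step. C7-C5 forms and C7-C2 breaks. The starting ring is `C=[C:7]1O[CH:5]=[CH:4][N:9]=[C:2]1C`, six atoms as drawn, with C7 bearing the methylene group and C2 bearing the methyl group.

B: And where does C7 end up?

A: It keeps its oxygen and takes C5 as a new neighbour, so a three-membered ring of C7, the oxygen and C5 stands in the product `C=[C:7]1O[CH:5]1[CH:4]=[N+:9]=[C-:2]C`. C2 is released from C7 and remains attached to N9 and its methyl group.

B: What happens along the chain from C5 to C2?

A: C5-C4 drops to a single bond. C4-N9 rises to a double bond. As drawn, N9 then carries a positive formal charge and C2 a negative one.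

B: What does the saddle point look like?

A: There the reacting atoms C7, C5, C4, N9 and C2 form a ring of five atoms. The saddle point and the minima on both sides were optimised at B3LYP-D3(BJ)/def2-SVP; every other level is a single point on those geometries.

B: Then my questions are these. How high is the barrier at the geometry's own level? What do the other levels give for the same saddle point? Name your conventions before any number.

A: Gladly: energies are given in electronic energy at B3LYP-D3(BJ)/def2-SVP in the gas phase, unless something else is named, and a barrier is counted from the minimum at the reactant end of the path. For the climb out of the six-membered ring the calculation finds a barrier of 89.3 kcal/mol in electronic energy above the minimum at the reactant end of the path at B3LYP-D3(BJ)/def2-SVP in the gas phase.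

B: Next the level whose name lacks the dispersion term.

A: That single point yields a barrier of 88.9 kcal/mol in electronic energy above the minimum at the reactant end of the path at B3LYP/def2-SVP//B3LYP-D3(BJ)/def2-SVP in the gas phase.

B: And the remaining level?

A: There the result is a barrier of 90.9 kcal/mol in electronic energy above the minimum at the reactant end of the path at M06-2X/def2-TZVP//B3LYP-D3(BJ)/def2-SVP in the gas phase.

B: How does the product end compare in energy with the reactant end?

A: At the geometry's own level the computed value is a reaction energy of 65.7 kcal/mol in electronic energy between the minima at the two ends of the path at B3LYP-D3(BJ)/def2-SVP in the gas phase. The second level has a reaction energy of 63.3 kcal/mol in electronic energy between the minima at the two ends of the path at B3LYP/def2-SVP//B3LYP-D3(BJ)/def2-SVP in the gas phase. The third has a reaction energy of 66.1 kcal/mol in electronic energy between the minima at the two ends of the path at M06-2X/def2-TZVP//B3LYP-D3(BJ)/def2-SVP in the gas phase.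

B: Now the shifts of the barrier, in the same order.

A: For the second level, going from B3LYP-D3(BJ)/def2-SVP to B3LYP/def2-SVP//B3LYP-D3(BJ)/def2-SVP, in electronic energy in the gas phase, moves the barrier, counted from the minimum at the reactant end of the path, by 0.4 kcal/mol, which counts as about the same.

B: And for the third?

A: Going from B3LYP-D3(BJ)/def2-SVP to M06-2X/def2-TZVP//B3LYP-D3(BJ)/def2-SVP, in electronic energy in the gas phase, raises the barrier, counted from the minimum at the reactant end of the path, by 1.6 kcal/mol.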